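The bonds to make in `C[N:8]=[N+:6]=[N-:1].C[C:2]#[C:4]c1ccc(Cl)cc1>>C[n:8]1[n:6][n:1][c:4](-c2ccc(Cl)cc2)[c:2]1C` are N8-C2 and N1-C4. Nothing is drawn as breaking: N8, N6 and N1 stay joined in a chain, and C2 stays joined to C4. The methyl group on N8 and the methyl group on C2 stay where they are, and the chlorophenyl ring stays on C4. The two new bonds tie the ends of the nitrogen chain to the two alkyne carbons. The drawn product is a five-membered ring of N8, N6, N1, C4 and C2 with no formal charges, whereas the azide carries a positive formal charge on N6 and a negative one on N1.

The step drawn here, read from left to right, is a 1,3-dipolar cycloaddition of an azide to an alkyne.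

At the saddle point the reacting atoms form a ring of five atoms. That saddle point and the minima on both sides were optimised at B3LYP-D3(BJ)/def2-SVP, and every other level in these notes is a single point on those geometries. Open questions to keep in view: How high is the barrier at each level? How far apart do the numbers lie? What does the reaction energy come to at each level? What does the dispersion term do to the barrier?

Convention for these notes: the level here is B3LYP-D3(BJ)/def2-SVP in the gas phase and the kind of energy electronic energy, save where another is named; a barrier is measured from the separated molecules. The step costs a barrier of 16.3 kcal/mol at B3LYP-D3(BJ)/def2-SVP in the gas phase, in electronic energy, above the separated molecules. The same structures carry a barrier of 22.9 kcal/mol at B3LYP/def2-SVP//B3LYP-D3(BJ)/def2-SVP in the gas phase, in electronic energy, above the separated molecules. The remaining single point gives a barrier of 24.3 kcal/mol at ωB97X-D/def2-TZVP//B3LYP-D3(BJ)/def2-SVP in the gas phase, in electronic energy, above the separated molecules.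

Now the other end of the path, product against starting molecules. Here the calculation has a reaction energy of -73.4 kcal/mol at B3LYP-D3(BJ)/def2-SVP in the gas phase, in electronic energy, between the separate, relaxed molecules of the two sides. Beside it stands a reaction energy of -65.9 kcal/mol at B3LYP/def2-SVP//B3LYP-D3(BJ)/def2-SVP in the gas phase, in electronic energy, between the separate, relaxed molecules of the two sides. The remaining entry for my notes is a reaction energy of -72.7 kcal/mol at ωB97X-D/def2-TZVP//B3LYP-D3(BJ)/def2-SVP in the gas phase, in electronic energy, between the separate, relaxed molecules of the two sides.

Back to the barrier for the shifts, in the same order of levels. For the dispersion term alone, at B3LYP-D3(BJ)/def2-SVP, in electronic energy, the D3(BJ) dispersion term lowers the barrier, counted from the separated molecules, by 6.6 kcal/mol. The remaining shift to write down: in electronic energy in the gas phase, the change from B3LYP-D3(BJ)/def2-SVP to ωB97X-D/def2-TZVP//B3LYP-D3(BJ)/def2-SVP raises the barrier, counted from the separated molecules, by 8.0 kcal/mol.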